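The question is what the transition state of `C[C:3](C)=[NH:5].C/[CH:1]=[N:9]/[CH3:6]>>C[C:3](C)([NH2:5])[CH:1](C)[N:9]=[CH2:6]` looks like and what barrier it carries.

The forecaster reasoned that this was an aza-ene step with six atoms moving in one cyclic array. Partner A is `C[C:3](C)=[NH:5]`, which bears C3 and N5, and partner B is `C/[CH:1]=[N:9]/[CH3:6]`, which bears C1, C6, H6 and N9. C3 carries two methyl groups and C1 carries one. C6 is the methyl carbon on N9, and H6 is one of its hydrogens. Read off the drawn structures, C1-C3 and H6-N5 are the new bonds and C6-H6 breaks. C3-N5 and C1-N9 drop to a single bond, and C6-N9 rises to a double bond. Counting round, C1, C3, N5, H6, C6 and N9 form a ring of six atoms at the transition state.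

The forecaster reasoned that a strong carbon-hydrogen bond would have to stretch substantially before the new bonds paid back, and that this would raise the barrier. It thought that the basic nitrogen N5 would accept hydrogen better than an alkene carbon, and that this would lower the barrier somewhat. The forecaster argued that building a quaternary centre at C3, next to the methyl-bearing C1, would push the barrier back up and would keep the forming bond rather long. The two effects were expected to roughly cancel. For the geometry, the forecaster expected C6-H6 to be clearly stretched, with H6 lying between its old and new neighbours. The forecaster concluded that the bond formation and the hydrogen transfer would both stand near their midpoints, and that the transition state would be central.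

Now the calculation, beginning with the height of the step: energies are given in electronic energy at ωB97M-V/def2-TZVP//B3LYP-D3(BJ)/def2-SVP in the gas phase, unless something else is named, and a barrier is counted from the complex of the two partners. The computed saddle point stands at a 39.9 kcal/mol barrier in electronic energy above the complex of the two partners at ωB97M-V/def2-TZVP//B3LYP-D3(BJ)/def2-SVP in the gas phase. The blind forecast of 33.0 kcal/mol for the barrier in electronic energy above the complex of the two partners at ωB97M-V/def2-TZVP//B3LYP-D3(BJ)/def2-SVP in the gas phase was 6.9 kcal/mol too low. Across the whole step, the calculation then gives a -9.2 kcal/mol reaction energy in electronic energy between the minima at the two ends of the path at ωB97M-V/def2-TZVP//B3LYP-D3(BJ)/def2-SVP in the gas phase.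

Next comes the geometry, beginning with the new carbon-carbon bond. The optimised structure has C1-C3 at 2.46 Å at the transition state. The forecast of 2.15 Å for C1-C3 was 0.31 Å too short. The reference for that bond is C1-C3 at 1.57 Å at the product end of the path.

The migrating hydrogen is the next question. Its old bond starts from C6-H6 at 1.10 Å at the reactant end of the path, and the saddle point has C6-H6 at 1.49 Å at the transition state. The forecast of 1.35 Å for C6-H6 was 0.14 Å too short. On the receiving side the optimised structure has H6-N5 at 1.21 Å, and the reference there is H6-N5 at 1.02 Å at the product end of the path.

What does this geometry cost each molecule? Here the electronic distortion energy of partner A at B3LYP-D3(BJ)/def2-SVP in the gas phase, 7.0 kcal/mol, is smaller than that of partner B, 40.0 kcal/mol. Set against that cost stands an electronic interaction energy of -22.5 kcal/mol between the two distorted partners at the transition state at B3LYP-D3(BJ)/def2-SVP in the gas phase.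

The bonds themselves can now be read in terms of electrons, and the bond orders are of Wiberg's kind, in the IAO basis and the charges are IAO charges, at B3LYP-D3(BJ)/def2-SVP. At the saddle point the three bonds of the transfer show a bond order of 0.23 for C1-C3 at the transition state, a bond order of 0.56 for H6-N5 and a bond order of 0.34 for C6-H6. The three bonds of the framework show a bond order of 1.50 for C3-N5, a bond order of 1.33 for C6-N9 and a bond order of 1.60 for C1-N9. As for the flow of charge, partner A has given up 0.07 e of charge at the transition state, and partner B has taken up 0.07 e of charge at the transition state.

Progress along the path comes next. C1-C3 stands at 25% of its change in bond order at the transition state, H6-N5 stands at 60% of its change in bond order, and C6-H6 stands at 64% of its change in bond order. The forecaster had put the formation of C1-C3 near its midpoint, but it is less advanced than that. Bond by bond, C6-H6 is further along than C1-C3 at the transition state, and at the transition state, C1-C3 is less advanced than H6-N5. The three forming and breaking bonds have made 49% of their change in bond order on average at the transition state. On the look of the saddle point, the blind forecast that the transition state would be central holds: the transition state is central.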